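I start with what the forecaster could see. It saw the two structures, the bonds that change, the level, the medium and the question put to it. It saw no number of the calculation. I take up the same drawing: `CC[N+:1](=[CH2:3])[O-:4].CO[C:5](C)=[CH2:2]>>CC[N:1]1[CH2:3][CH2:2][C@@:5](C)(OC)[O:4]1`.

As drawn, from left to right, this step is a 1,3-dipolar cycloaddition of a nitrone to an alkene. Partner A is `[CH2:3]=[N+:1]([O-:4])CC`, which bears N1, C3 and O4, and partner B is `[CH2:2]=[C:5](C)OC`, which bears C2 and C5.

Let me read the drawing. In partner A, N1 carries the formal positive charge and O4 the formal negative charge. C3 is the methylene end, doubly bonded to N1. An ethyl group stands on N1. In partner B, C2 is the methylene end, doubly bonded to C5. C5 bears a methyl group and a methoxy group. Two bonds form: C3-C2 and O4-C5. C3-N1 drops to a single bond. C2-C5 drops to a single bond. The product holds a ring of five atoms: N1, C3, C2, C5 and O4.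

Now the forecaster's line of thought. The forecaster reasoned that the methoxy group pushes electron density onto C2. It reasoned that C2 should be the nucleophilic end of the alkene and C3 the electrophilic end of the dipole. The forecaster expected this match to pull C3 and C2 close. The forecaster argued that the methyl and methoxy groups on C5 should keep O4 at a distance. It also expected a partial positive charge on C5 at the transition state. It guessed one length for each forming bond, with O4-C5 the longer. For the barrier, the forecaster reasoned that C3 bears no substituent. It thought that a strongly activated alkene should keep the barrier down. The forecaster expected a strongly exothermic reaction. It expected bond formation on the oxygen side to be incomplete at the saddle point. It concluded that the transition state should sit early.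

I turn to the calculation and take the items one at a time.

The path runs in one stage. I go to its saddle point. Take the new carbon-carbon bond. The optimised structure has a C3-C2 distance of 2.15 Å at the transition state. The forecast of 2.15 Å for C3-C2 proved exactly right, which counts as a hit. On the oxygen side, the same structure has an O4-C5 distance of 2.29 Å. The forecast of 2.45 Å for O4-C5 proved 0.16 Å too long. For a yardstick, I look at the finished ring, which has a C3-C2 distance of 1.53 Å at the product end of the path and an O4-C5 distance of 1.42 Å.

I want a measure of progress as well, and that takes one convention. By bond order is meant the Wiberg bond order in the IAO basis, by charge the IAO charge, at B3LYP-D3(BJ)/def2-SVP. At the saddle point I find a C3-C2 bond order of 0.40 at the transition state and an O4-C5 bond order of 0.24. The bonds already drawn in the partners come in with a C3-N1 bond order of 1.38, a C2-C5 bond order of 1.47 and an N1-O4 bond order of 1.18. Now the share of the journey. C3-C2 has made 40% of its change in bond order, and O4-C5 has made 25% of its change in bond order. The two forming bonds have made 32% of their change in bond order on average. The blind forecast that the transition state would be early holds: the saddle point is early.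

Next I ask where the charge goes. Partner A has taken up 0.09 e of charge at the transition state, and partner B has given up 0.09 e of charge at the transition state. I look at the frontier orbitals of the separate partners. The gap from the HOMO of partner B to the LUMO of partner A at B3LYP-D3(BJ)/def2-SVP, 5.4 eV, is smaller than the gap from the HOMO of partner A to the LUMO of partner B at B3LYP-D3(BJ)/def2-SVP, 6.8 eV.

Energies at last. Unless the sentence names something else, read every energy as electronic energy at ωB97M-V/def2-TZVP on geometries from B3LYP-D3(BJ)/def2-SVP in the gas phase and every barrier as measured from the separated molecules. I split the climb into the price of distorting each partner and the interaction between them. The 15.2 kcal/mol of electronic energy to distort partner A, the 12.6 kcal/mol of electronic energy to distort partner B and the electronic interaction energy of -18.2 kcal/mol between them add up to the barrier of 9.6 kcal/mol in electronic energy above the separated molecules at B3LYP-D3(BJ)/def2-SVP in the gas phase. For the whole step the calculation gives a -37.3 kcal/mol reaction energy at ωB97M-V/def2-TZVP//B3LYP-D3(BJ)/def2-SVP in the gas phase, in electronic energy, between the separate, relaxed molecules of the two sides. Last comes the climb itself. Level after level on the same structures (the saddle point and the minima on both sides, from B3LYP-D3(BJ)/def2-SVP), the barrier in electronic energy above the separated molecules in the gas phase reads 9.6 kcal/mol at B3LYP-D3(BJ)/def2-SVP, 16.7 kcal/mol at B3LYP/6-31G(d), 13.7 kcal/mol at M06-2X/6-311+G(d,p), 16.7 kcal/mol at ωB97X-D/def2-TZVP and 15.1 kcal/mol at ωB97M-V/def2-TZVP. The blind forecast of 12.5 kcal/mol for the barrier in electronic energy above the separated molecules at ωB97M-V/def2-TZVP//B3LYP-D3(BJ)/def2-SVP in the gas phase proved 2.6 kcal/mol too low.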